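Both paths start from the same molecule, `C[O:8][CH:2]=[C:3]=[CH:4]N`, and what a synthetic chemist sees there is a chain of three carbons held by two cumulated double bonds. C2 at one end carries the methoxy oxygen, O8. C4 at the other end carries the amino group. C3 sits in the middle and bears no hydrogen. In both paths C2-O8 breaks and C4-C3 drops to a single bond, and each product side carries a carbon-carbon triple bond at the C2 end. The amino group stays on C4 throughout. The two routes part company over where the oxygen goes and what becomes of the methyl group.

Path 2 is `N[CH:4]=[C:3]=[CH:2][O:8][CH3:6]>>[O:8]=[CH2:6].N[CH2:4][C:3]#[CH:2]`. A hydrogen of the methyl group, H6, crosses from C6 to C4. C4-H6 forms, C6-H6 breaks, and C6-O8 rises to a double bond. That makes one bond formed and two broken. The reacting atoms C4, C3, C2, O8, C6 and H6 form a ring of six atoms at the transition state. The product side holds two molecules: `[CH2:6]=[O:8]`, which keeps O8 and C6, and `C#CCN`, where H6 has landed on the carbon that bears the amino group.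

Path 1 is `C[O:8][CH:2]=[C:3]=[CH:4]N>>C[O:8][C@@H:4](N)[C:3]#[CH:2]`. Here the methyl group stays on O8 and the oxygen itself shifts along the chain. C4-O8 forms, which makes one bond formed and one broken. O8, C2, C3 and C4 form a ring of four atoms at the transition state. The product side is one molecule, `C#C[C@H](N)OC`, with the methoxy and amino groups on the same carbon.

To track the bonds, by bond order is meant the Wiberg bond order in the IAO basis, at B3LYP-D3(BJ)/def2-SVP. Two questions stand open. How far has each bond moved at each transition state? And how high does each path reach above the starting molecule?

Take path 2, with three bonds to watch: the two that carry H6 across and the one that releases O8. The optimised structure has lengths of 1.34 Å for C4-H6 and 1.38 Å for C6-H6 and 1.94 Å for C2-O8 at the transition state of path 2. What about the hydrogen in transit, and how far has it come? C4-H6 stands at 51% of its change in bond order, and C6-H6 stands at 54% of its change in bond order. At the oxygen end, C2-O8 stands at 65% of its change in bond order.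

Now path 1, with two bonds to watch, both on O8. Which of them is the shorter at the saddle point? C4-O8 at the transition state of path 1, 1.86 Å, is shorter than C2-O8, 1.97 Å. And how far has each come in bond order? C4-O8 stands at 52% of its change in bond order at the transition state of path 1, and C2-O8 stands at 66% of its change in bond order. Where along its path does each saddle point stand? The transition state is central in both paths.

That leaves the height of the two transition states. For all that comes next, energies are given in electronic energy at ωB97M-V/def2-TZVP//B3LYP-D3(BJ)/def2-SVP in the gas phase, unless something else is named, and a barrier is counted from the minimum at the reactant end of the path. Side by side, going from path 1 to path 2 lowers the barrier in electronic energy above the minimum at the reactant end of the path at ωB97M-V/def2-TZVP//B3LYP-D3(BJ)/def2-SVP in the gas phase by 6.2 kcal/mol, from 64.7 kcal/mol to 58.5 kcal/mol. As a verdict on this pair, path 2 is favoured over path 1, of the paths computed.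

How do the two product sides compare with the starting molecule? One path ends in a single molecule, the other in two. The reaction energy in electronic energy between the minima at the two ends of the path at ωB97M-V/def2-TZVP//B3LYP-D3(BJ)/def2-SVP in the gas phase on path 1, 5.5 kcal/mol, is lower than that on path 2, 17.5 kcal/mol.

One further pair of barriers belongs here. The calculation also gives a barrier on path 2 of 56.0 kcal/mol in electronic energy above the minimum at the reactant end of the path at B3LYP-D3(BJ)/def2-SVP in the gas phase. Beside it stands a barrier on path 1 of 66.4 kcal/mol in electronic energy above the minimum at the reactant end of the path at B3LYP-D3(BJ)/def2-SVP in the gas phase.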